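`C=[C:4]1O[N:8]1[C:1](N)=[O:7]`

Bonds to make and break here: C4-O7 and N8-C4, in `C=[C:4]1O[N:8]1[C:1](N)=[O:7]>>C=[C:4]1O[N:8]=[C:1](N)[O:7]1`. In this step a carbon-oxygen bond forms, a carbon-nitrogen bond breaks, a carbon-nitrogen single bond becomes a double bond and a carbon-oxygen double bond becomes a single bond; the steps of its class, steps that start from one molecule, taken from two public data sets and computed anew, all share this pattern of bonds between the same elements. Membership goes by the changing bonds and by which of them share an atom, not by what else the molecule bears; the largest member has 10 non-hydrogen atoms. The reactant has one ring of three atoms: C4, an unlabelled oxygen and N8, with N8-C4 as one of its sides. C4 also carries a methylene end through a double bond outside the ring. N8 has no hydrogen, and its three bonds run to C4, the ring oxygen and C1. C1 stands outside the ring and bears an amino group, with O7 attached by a double bond. O7 is a terminal carbonyl oxygen with no bond to C4 in the reactant. No formal charge is drawn on any atom. C4-O7 forms, joining the carbonyl oxygen to the ring carbon. N8-C4 breaks, which opens the ring of three atoms. N8-C1 rises to a double bond, and C1-O7 drops to a single bond. At the saddle point, C4, O7, C1 and N8 form a ring of four atoms. The product has a new ring of five atoms, closed through O7 and C1. C4 now bears two oxygens, N8 has its double bond to C1, and C1 bears O7 and the amino group. The two barriers are taken from the minimum at the reactant end of the path; one level serves throughout, B3LYP-D3(BJ)/def2-SVP in the gas phase, for geometries and harmonic frequencies too; in this class one molecule passes through the saddle point. Zero-point energy is what a molecule's vibrations keep at absolute zero; a barrier takes in its change from starting point to saddle point. For this step the calculation gives 40.0 kcal/mol in electronic energy and 38.2 kcal/mol with zero-point energy: its correction is -1.8 kcal/mol. 111 steps of the class are counted: their median correction is -2.5 kcal/mol, and four of five run from -2.8 kcal/mol to -1.6 kcal/mol; this step's correction lies inside that range. With 2.5 kcal/mol taken off, the electronic barrier met the barrier with zero-point energy within 0.9 kcal/mol in at least four of five counted steps; the same serves for a further step of the class. The rule's answer for this step is 37.5 kcal/mol, the calculated barrier 38.2 kcal/mol; they part by 0.7 kcal/mol: inside the margin.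

How often such an estimate holds was counted on some computed cases of the class; for further cases it may hold less often.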